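One group is swapped, and that is the whole difference. On the quaternary carbon of the alkyne, the trifluoromethyl member carries a trifluoromethyl group where the 3-chlorophenyl member carries a 3-chlorophenyl ring. The two methyl groups on that carbon stay, the terminal alkyne stays, and the partner stays. The trifluoromethyl case is drawn as `CC(C)(C(F)(F)F)[C:3]#[CH:6].C[S:5][OH:9]>>CC(C)(C(F)(F)F)/[CH:3]=[CH:6]/[S@:5](C)=[O:9]`, and the other as `CC(C)(c1cccc(Cl)c1)[C:3]#[CH:6].C[S:5][OH:9]>>CC(C)(c1cccc(Cl)c1)/[CH:3]=[CH:6]/[S@:5](C)=[O:9]`. Both alkynes meet the same partner, `CSO`.

Reading across the arrow, two bonds form and one breaks: O9-H9 breaks, C3-H9 forms, and C6-S5 forms at the terminal carbon. The swapped group takes part in none of these bonds. It stands on the carbon bonded to C3, an atom that gains a bond. What does a swap in that spot do to the barrier? Does it reach the bonds that are moving at the transition state?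

For the energies, the setting, unless another is named: electronic energy, ωB97M-V/def2-TZVP//B3LYP-D3(BJ)/def2-SVP, the gas phase, with a barrier measured from the separated molecules. Going from the 3-chlorophenyl member to the trifluoromethyl member lowers the barrier in electronic energy above the separated molecules at ωB97M-V/def2-TZVP//B3LYP-D3(BJ)/def2-SVP in the gas phase by 1.9 kcal/mol, from 14.7 kcal/mol to 12.8 kcal/mol.

Now the transition states, one member at a time. By bond order is meant the Wiberg bond order in the IAO basis, by charge the IAO charge, at B3LYP-D3(BJ)/def2-SVP. C3 is the reacting atom bonded to the carbon that bears the group. The hydrogen moving onto it is the place to look. How do C3-H9 and O9-H9 stand relative to one another? At the transition state of the 3-chlorophenyl member, O9-H9 and C3-H9 are about equally far along, and at the transition state of the trifluoromethyl member, O9-H9 and C3-H9 are about equally far along.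

What about C6-S5, and the charges on the reacting atoms? Set side by side, the two members are about the same in the share of its change in bond order that C3-H9 has made, the share of its change in bond order that C6-S5 has made, the share of its change in bond order that O9-H9 has made, the charge on C3, the charge on S5, the charge on O9 and the charge on H9, all at the transition state. Along the path, the transition state is early in both members.

One charge remains, on the terminal carbon that takes the sulfur. The calculation has C6 with a charge of -0.23 e at the transition state of the 3-chlorophenyl member, and beside it C6 with a charge of -0.21 e at the transition state of the trifluoromethyl member.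

Where does the step end? For the two alkenes formed, the reaction energy in electronic energy between the separate, relaxed molecules of the two sides at ωB97M-V/def2-TZVP//B3LYP-D3(BJ)/def2-SVP in the gas phase for the 3-chlorophenyl member, -31.3 kcal/mol, and that for the trifluoromethyl member, -32.0 kcal/mol, are about the same.

One last look at the two barriers: the barrier in electronic energy above the separated molecules at B3LYP-D3(BJ)/def2-SVP in the gas phase for the 3-chlorophenyl member, 8.5 kcal/mol, is higher than that for the trifluoromethyl member, 7.3 kcal/mol.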